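The question is which bonds change when two imines meet in this step, and what barrier the step carries. At the saddle point of `[NH:3]=[CH2:1].C=N[CH:8]=O>>C=N[C:8](=O)[NH:3][CH3:1]`, the reacting atoms C1, N3, C8 and H8 form a ring of four atoms. In this step a carbon-hydrogen bond forms, a carbon-nitrogen bond forms, a carbon-hydrogen bond breaks and a carbon-nitrogen double bond becomes a single bond; the steps of its class, steps that start from two molecules, taken from a public data set and computed anew, all share this pattern of bonds between the same elements. In the steps of one class the same bonds change and the same ones share an atom; the members have at most 9 non-hydrogen atoms. One molecule, `[CH2:1]=[NH:3]`, is methanimine: C1 is a methylene carbon with two hydrogens, joined by a double bond to N3, and N3 bears one hydrogen. The other molecule, `C=N[CH:8]=O`, is a formyl compound: C8 bears a doubly bound oxygen and H8, and its third bond joins it to a nitrogen that carries a methylene end through a double bond of its own. The C8-H8 bond breaks, and its two atoms add across the double bond of methanimine: H8 at the carbon end, in the new C1-H8 bond, and C8 at the nitrogen end, in the new N3-C8 bond. C1-N3 drops to a single bond. In the product, `C=N[C:8](=O)[NH:3][CH3:1]`, C1 is a methyl carbon, N3 bears C1, C8 and one hydrogen, and C8, now free of hydrogen, is a urea carbonyl carbon between two nitrogens. The two barriers told here count from the separated molecules; in this class two molecules meet at the saddle point; all at B3LYP-D3(BJ)/def2-SVP, geometries and harmonic frequencies too, as ideal gases at 298.15 K and 1 atm each. Three terms lead from the electronic barrier to the free energy of activation: zero-point energy, thermal enthalpy, and minus the temperature times the entropy, each as a change. This step's barrier goes from 52.9 kcal/mol in electronic energy to 65.0 kcal/mol in free energy: by +12.1 kcal/mol. Two molecules become one unit at the saddle point, so free motion turns into vibration: the entropy term alone comes to +13.2 kcal/mol. 31 steps of the class are counted: their median correction is +11.3 kcal/mol, and four of five run from +10.3 kcal/mol to +13.1 kcal/mol; this step's correction lies inside that range. An estimate for a further step of the class: its electronic barrier and 11.3 kcal/mol on top, give or take 1.8 kcal/mol; at least four counted steps in five bear that out. Applied here the rule yields 64.2 kcal/mol, the calculation 65.0 kcal/mol; that leaves 0.8 kcal/mol, which is inside the margin.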